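`O=c1o[cH:1][cH:7][cH:8][c:4]1C(F)(F)F.O=[N+]([O-])c1ccc([C:6]#[CH:2])cc1`

Which bonds have to be made and broken between C1, C2, C4 and C6? Read the labels in `O=c1o[cH:1][cH:7][cH:8][c:4]1C(F)(F)F.O=[N+]([O-])c1ccc([C:6]#[CH:2])cc1>>O=C1O[C@H:1]2[CH:7]=[CH:8][C@:4]1(C(F)(F)F)[C:6](c1ccc([N+](=O)[O-])cc1)=[CH:2]2`. As drawn, from left to right, this step is a Diels-Alder reaction of a 2-pyrone with an alkyne.

Take the two molecules in turn. The pyrone is a six-membered ring of the ring oxygen, the carbonyl carbon and the four carbons C1, C7, C8 and C4. C1 carries a hydrogen and is bonded to the ring oxygen. C4 carries the trifluoromethyl group and is bonded to the carbonyl carbon. C7 and C8 each carry a hydrogen and link those two ends. In the alkyne, C2 is the terminal carbon and carries a hydrogen, while C6 carries a benzene ring, with the nitro group para to the alkyne on that ring.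

So what is made? Two bonds form: C4-C6 and C1-C2. The carbon with the trifluoromethyl group joins the alkyne carbon that bears the benzene ring, and the carbon next to the ring oxygen joins the terminal alkyne carbon. And what is broken? No bond breaks outright in this step; the others change order. C7-C1 drops to a single bond, C4-C8 drops to a single bond, C8-C7 rises to a double bond, and the triple bond C6-C2 ends up as a double bond.

What is new in the product? A six-membered ring of carbons, C1, C2, C6, C4, C8 and C7, with the ring oxygen and the carbonyl carbon spanning C1 and C4 as a bridge. C1 now bears its hydrogen, the ring oxygen, C2 and C7; C4 bears the trifluoromethyl group, the carbonyl carbon, C6 and C8.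

Counted from the separated molecules: electronic energies, gas phase, geometries from B3LYP-D3(BJ)/def2-SVP throughout. -0.3 kcal/mol: by so much this step's barrier moves from M06-2X/def2-TZVP, 23.9 kcal/mol, to ωB97M-V/def2-TZVP, 23.6 kcal/mol. Over 77 steps of the class, computed alike, that change has a median of -0.6 kcal/mol; its middle eight tenths run from -0.9 kcal/mol to +0.1 kcal/mol: this step lies inside that span. The barrier at M06-2X/def2-TZVP with the class's median added came within 0.7 kcal/mol of the barrier at ωB97M-V/def2-TZVP in eight of ten or more of these steps: allow for as much on a next step of the class. On this step itself 23.9 kcal/mol with the median added gives 23.3 kcal/mol, 0.3 kcal/mol from the 23.6 kcal/mol at ωB97M-V/def2-TZVP: within that allowance; without the median added the miss is 0.3 kcal/mol; this step is one of the 77 steps counted.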